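What do the drawn structures alone tell us? In the reactant `C[N:6](N[CH:5]=[O:1])[C:7]#N`, N6 carries a methyl group, the cyano carbon C7 and the neighbouring nitrogen that bears a hydrogen. That nitrogen is bonded to the formyl carbon C5, and C5 holds the oxygen O1 by a double bond. In the product `C[N:6]1N[C@@H:5]1[O:1][C:7]#N`, N6, the neighbouring nitrogen and C5 make up a ring of three atoms, and the cyano group now sits on O1.

Which bonds must change to get from one to the other? N6-C5 forms and so does C7-O1, while N6-C7 breaks and C5-O1 drops to a single bond. The cyano group thus leaves nitrogen for oxygen in the same step in which the small ring closes. At the saddle point the reacting atoms O1, C5, N6 and C7 form a ring of four atoms.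

Before any height is quoted, a sceptic asks what the number is counted from and at which level the structures were found. Here barriers are counted from the minimum at the reactant end of the path; unless something else is named they are given in electronic energy, in the gas phase, at B3LYP-D3(BJ)/def2-SVP.

How high is the climb at the geometry's own level, and what do the other two levels give for the same step? To take them side by side, with the saddle point and the minima on both sides kept as optimised at B3LYP-D3(BJ)/def2-SVP, the barrier in electronic energy above the minimum at the reactant end of the path in the gas phase comes to 82.8 kcal/mol at B3LYP-D3(BJ)/def2-SVP, 83.4 kcal/mol at B3LYP/def2-SVP and 75.9 kcal/mol at ωB97M-V/def2-TZVP.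

What of the energy between the two ends of the path? The geometry's own level yields a reaction energy in electronic energy between the minima at the two ends of the path at B3LYP-D3(BJ)/def2-SVP in the gas phase that comes to 41.2 kcal/mol. Single points then give a reaction energy in electronic energy between the minima at the two ends of the path at B3LYP/def2-SVP//B3LYP-D3(BJ)/def2-SVP in the gas phase that comes to 41.0 kcal/mol. The remaining level supplies a reaction energy in electronic energy between the minima at the two ends of the path at ωB97M-V/def2-TZVP//B3LYP-D3(BJ)/def2-SVP in the gas phase that comes to 34.3 kcal/mol.

How large is each shift of the barrier against the geometry's own level? For one change of level, in electronic energy in the gas phase, the change from B3LYP-D3(BJ)/def2-SVP to B3LYP/def2-SVP//B3LYP-D3(BJ)/def2-SVP moves the barrier, counted from the minimum at the reactant end of the path, by 0.7 kcal/mol, which counts as about the same. For the other, in electronic energy in the gas phase, the change from B3LYP-D3(BJ)/def2-SVP to ωB97M-V/def2-TZVP//B3LYP-D3(BJ)/def2-SVP lowers the barrier, counted from the minimum at the reactant end of the path, by 6.9 kcal/mol.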